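Look at the two molecules before you think of any energy. The first is `Cl[C:5]#[N+:2][O-:6]`: a chlorine atom sits on C5, C5 is drawn with a triple bond to N2, and N2 carries the formal positive charge while its neighbour O6 carries the negative one. The second is `CO/[CH:4]=[CH:1]/[N+](=O)[O-]`: an alkene whose C4 bears a methoxy group and whose C1 bears a nitro group, the two groups on opposite sides of the double bond as drawn.

What has to happen to reach `CO[C@@H:4]1[O:6][N:2]=[C:5](Cl)[C@H:1]1[N+](=O)[O-]`? Two bonds form. C5-C1 is a new bond that joins the chlorine-bearing carbon to the nitro-bearing carbon. O6-C4 is a new bond that joins the oxide oxygen to the methoxy-bearing carbon. In the drawn structures C5-N2 goes from triple to double, and C1-C4 drops to a single bond. The product holds a ring of five atoms, with the methoxy and nitro groups on neighbouring ring carbons. And at the saddle point? There the reacting atoms form a ring of five atoms as well.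

Now you can ask the questions that the drawing leaves open. How high is the barrier of this step, and what energy does closing the ring set free? And how does each number depend on the level that is asked? Here you need a convention: the level is B3LYP-D3(BJ)/def2-SVP in the gas phase and the energies are given in electronic energy, unless something else is named; a barrier is counted from the separated molecules. All geometries, the saddle point and the minima on both sides, were optimised at that level, and every other level is a single point on them.

Start with the geometry's own level. There the calculation finds a barrier of 3.6 kcal/mol in electronic energy above the separated molecules at B3LYP-D3(BJ)/def2-SVP in the gas phase. The ring closure comes with a reaction energy of -48.3 kcal/mol in electronic energy between the separate, relaxed molecules of the two sides at B3LYP-D3(BJ)/def2-SVP in the gas phase.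

Take the other levels by name, one after another. What do you get in the next case? The answer is a barrier of 7.9 kcal/mol in electronic energy above the separated molecules at M06-2X/6-311+G(d,p)//B3LYP-D3(BJ)/def2-SVP in the gas phase, beside a reaction energy of -56.1 kcal/mol in electronic energy between the separate, relaxed molecules of the two sides at M06-2X/6-311+G(d,p)//B3LYP-D3(BJ)/def2-SVP in the gas phase. As for the shift, going from B3LYP-D3(BJ)/def2-SVP to M06-2X/6-311+G(d,p)//B3LYP-D3(BJ)/def2-SVP, in electronic energy in the gas phase, raises the barrier, counted from the separated molecules, by 4.3 kcal/mol.

Next in line you meet a barrier of 6.8 kcal/mol in electronic energy above the separated molecules at PBE0-D3(BJ)/def2-TZVP//B3LYP-D3(BJ)/def2-SVP in the gas phase. Its partner is a reaction energy of -51.7 kcal/mol in electronic energy between the separate, relaxed molecules of the two sides at PBE0-D3(BJ)/def2-TZVP//B3LYP-D3(BJ)/def2-SVP in the gas phase. Against the geometry's own level, going from B3LYP-D3(BJ)/def2-SVP to PBE0-D3(BJ)/def2-TZVP//B3LYP-D3(BJ)/def2-SVP, in electronic energy in the gas phase, raises the barrier, counted from the separated molecules, by 3.2 kcal/mol.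

Two levels remain, and they share a name up to the basis set. One of them yields a barrier of 8.2 kcal/mol in electronic energy above the separated molecules at ωB97X-D/def2-SVP//B3LYP-D3(BJ)/def2-SVP in the gas phase, along with a reaction energy of -54.2 kcal/mol in electronic energy between the separate, relaxed molecules of the two sides at ωB97X-D/def2-SVP//B3LYP-D3(BJ)/def2-SVP in the gas phase. Going from B3LYP-D3(BJ)/def2-SVP to ωB97X-D/def2-SVP//B3LYP-D3(BJ)/def2-SVP, in electronic energy in the gas phase, raises the barrier, counted from the separated molecules, by 4.7 kcal/mol. The other one yields a barrier of 11.2 kcal/mol in electronic energy above the separated molecules at ωB97X-D/def2-TZVP//B3LYP-D3(BJ)/def2-SVP in the gas phase, along with a reaction energy of -49.9 kcal/mol in electronic energy between the separate, relaxed molecules of the two sides at ωB97X-D/def2-TZVP//B3LYP-D3(BJ)/def2-SVP in the gas phase. For this one, going from B3LYP-D3(BJ)/def2-SVP to ωB97X-D/def2-TZVP//B3LYP-D3(BJ)/def2-SVP, in electronic energy in the gas phase, raises the barrier, counted from the separated molecules, by 7.6 kcal/mol.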